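`c1coc([C+]([CH:9]=[CH2:4])[CH:8]=[CH2:6])c1`

Notes on one ring closure, for later use.

One new bond has to be made: C4-C6 forms, joining the two methylene ends. No bond breaks, but C4-C9 drops to a single bond and C8-C6 drops to a single bond. The starting cation is `[CH2:4]=[CH:9][C+]([CH:8]=[CH2:6])c1ccco1`. Its formal positive charge stands on the carbon that carries the furan ring and both vinyl groups, one ending in C4 and the other in C6. The product is `[CH:8]1=C(c2ccco2)[CH+:9][CH2:4][CH2:6]1`, with a five-membered carbon ring made of C4, C6, C8, C9 and the carbon holding the furan. The formal charge now stands on C9, and the drawn product has a double bond between C8 and the furan-bearing carbon. The furan ring itself is drawn unchanged on both sides.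

Everything below rests on one set of structures: the saddle point and the minima on both sides were optimised at B3LYP-D3(BJ)/def2-SVP, and every other level is a single point on those geometries.

Open questions for this step. How high is the saddle point above the open cation? Does the ring lie below the open cation in energy, and by how much? How far does each number differ from level to level?

The level is B3LYP-D3(BJ)/def2-SVP in the gas phase and the energies are given in electronic energy, unless something else is named; a barrier is counted from the reactant at its lowest located minimum. For closing C4-C6, the calculation finds a barrier in electronic energy above the reactant at its lowest located minimum at B3LYP-D3(BJ)/def2-SVP in the gas phase that comes to 19.4 kcal/mol. The step as a whole has a reaction energy in electronic energy between the separate, relaxed molecules of the two sides at B3LYP-D3(BJ)/def2-SVP in the gas phase that comes to -2.9 kcal/mol.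

Now the other levels, one change at a time where their names allow it. The next level keeps the functional of the geometry's level and swaps the basis set. With that swap, the ring closure has a barrier in electronic energy above the reactant at its lowest located minimum at B3LYP-D3(BJ)/def2-TZVP//B3LYP-D3(BJ)/def2-SVP in the gas phase that comes to 19.8 kcal/mol. The step as a whole then has a reaction energy in electronic energy between the separate, relaxed molecules of the two sides at B3LYP-D3(BJ)/def2-TZVP//B3LYP-D3(BJ)/def2-SVP in the gas phase that comes to -0.9 kcal/mol. In electronic energy in the gas phase, the change from B3LYP-D3(BJ)/def2-SVP to B3LYP-D3(BJ)/def2-TZVP//B3LYP-D3(BJ)/def2-SVP moves the barrier, counted from the reactant at its lowest located minimum, by 0.4 kcal/mol, which counts as about the same.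

Then the basis set of the geometry's level stays and the functional is swapped. This single point gives the ring closure a barrier in electronic energy above the reactant at its lowest located minimum at ωB97X-D/def2-SVP//B3LYP-D3(BJ)/def2-SVP in the gas phase that comes to 17.9 kcal/mol. For the whole step it gives a reaction energy in electronic energy between the separate, relaxed molecules of the two sides at ωB97X-D/def2-SVP//B3LYP-D3(BJ)/def2-SVP in the gas phase that comes to -9.1 kcal/mol. In electronic energy in the gas phase, the change from B3LYP-D3(BJ)/def2-SVP to ωB97X-D/def2-SVP//B3LYP-D3(BJ)/def2-SVP lowers the barrier, counted from the reactant at its lowest located minimum, by 1.5 kcal/mol.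

The remaining level swaps both the functional and the basis set. Here the ring closure has a barrier in electronic energy above the reactant at its lowest located minimum at M06-2X/6-31G(d)//B3LYP-D3(BJ)/def2-SVP in the gas phase that comes to 18.0 kcal/mol. The whole step has a reaction energy in electronic energy between the separate, relaxed molecules of the two sides at M06-2X/6-31G(d)//B3LYP-D3(BJ)/def2-SVP in the gas phase that comes to -5.3 kcal/mol. In electronic energy in the gas phase, the change from B3LYP-D3(BJ)/def2-SVP to M06-2X/6-31G(d)//B3LYP-D3(BJ)/def2-SVP lowers the barrier, counted from the reactant at its lowest located minimum, by 1.4 kcal/mol.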